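Begin with what stays the same on both sides of the step: every bond, every ring and every group, with start and end drawn alike. Take case A, `c1(Cl)c(NC(C[S:5][c:6]2[n:4]([cH:1]c(n2)C)-[c:3]2[cH:8]cc(C)c[c:7]2Cl)=O)cccc1`, and set beside it case B, `C(Cc1ccc(-c2ccc(NC(=O)C[S:12][c:9]3ccc[cH:11][c:13]3-[c:10]3[cH:15]cc(C)c[c:14]3Cl)c(Cl)c2)cc1)(O)=O`. Each shows a turn around the bond linking two aromatic rings, by way of the flat form. What do the drawings share? In both, the axis ends on a benzene ring with a methyl group opposite the axis and a chlorine on its flank, and the partner ring holds a sulfur atom beside the axis. From that sulfur a chain runs through a methylene group and an amide to a chlorinated benzene ring. The origin of energies and coordinates is OrbMol v2 (a neural network potential). What differs at the moving part? In case A the axis is N4-C3, and the partner is a methylimidazole ring attached through its nitrogen. In case B the axis is C13-C10, a bond between carbons, and the partner is a benzene ring. Further out, the chlorinated ring of case B carries another benzene ring with an acetic acid group.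

Start with case A, and find the ring atoms first: C6 and C1 are bonded to N4, while C7 and C8 are bonded to C3. Next to the axis of case A, C7 bears a chlorine, C8 bears a hydrogen, C6 bears a sulfur substituent and C1 bears a hydrogen. Which edges meet during the passage? At the top C6 of case A faces C8 and C1 faces C7. How do the rings turn? At the outset the angle between the two ring planes of case A is about 85°, at the top 0°, at the finish about 80°. Where C6 of case A passes C8, the nearest approach is S5···H8 at 2.18 Å. What does the passage cost? Numbers mean gas-phase electronic energy, measured from the starting minimum. The path climbs to a saddle point 13.8 kcal/mol above the start for case A. A single starting conformer stands behind each barrier. The end of case A lies at 0.2 kcal/mol against the start, which counts as level. The potential aims to copy ωB97M-V/def2-TZVPD.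

Now turn to the second drawing, where C9 and C11 are bonded to C13, while C14 and C15 are bonded to C10. Next to the axis of case B, C14 bears a chlorine, C15 bears a hydrogen, C9 bears a sulfur substituent and C11 bears a hydrogen. Which edges meet this time? Going through the plane brings C9 of case B past C15 and C11 past C14. How do these rings turn? The angle between the two ring planes of case B moves from about 65° through 7° at the top to about 70°. On the edge where C9 of case B faces C15, the closest contact at the top is S12···H15 at 2.27 Å. The passage here demands a 19.6 kcal/mol barrier for case B. The end minus the start of case B comes to 0.2 kcal/mol, and the two count as level.

Now set the two results side by side. From case A to case B the barrier goes up by 5.8 kcal/mol. Keep in view what the drawings gave you at the start: a nitrogen on the axis in one, a carbon in the other, and different groups further out. These are different molecules, so a gap in barrier need not come from the axis alone. Finally, consider the route itself. A single saddle point was computed in each molecule, and others may exist.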